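`O=C[C:6]([CH:4]=[CH2:3])=[CH2:5].C[C:1](c1ccco1)=[S:7]`

C3-C1 and C5-S7 have to form and C1-S7 has to drop to a single bond in `O=C[C:6]([CH:4]=[CH2:3])=[CH2:5].C[C:1](c1ccco1)=[S:7]>>C[C@@:1]1(c2ccco2)[CH2:3][CH:4]=[C:6](C=O)[CH2:5][S:7]1`: what do the structures offer at these atoms, and what barrier does the step carry? The step drawn here, read from left to right, is a hetero-Diels-Alder reaction of a diene with a thiocarbonyl compound. The diene is `[CH2:3]=[CH:4][C:6](=[CH2:5])C=O`: a chain of four carbons, C3, C4, C6 and C5, with double bonds at C3-C4 and C6-C5 and a single bond at C4-C6. Both ends, C3 and C5, are methylene carbons, C4 carries one hydrogen, and C6 carries a formyl group. The thiocarbonyl compound is `C[C:1](=[S:7])c1ccco1`, with sulfur S7 doubly bonded to C1; C1 carries a methyl group and a furyl group joined through the ring carbon next to the furan oxygen. Inside the diene, C3-C4 and C6-C5 drop to single bonds and C4-C6 rises to a double bond. New in the product `C[C@@:1]1(c2ccco2)[CH2:3][CH:4]=[C:6](C=O)[CH2:5][S:7]1` is a six-membered ring of one sulfur and five carbons: C1 is now a stereocentre bearing methyl, furyl, C3 and S7, and S7 links C1 and C5. Geometries from B3LYP-D3(BJ)/def2-SVP; on them electronic energies in the gas phase, barriers from the separated molecules. The path computed for this step runs through the exo saddle point. +7.8 kcal/mol: by so much this step's barrier moves from B3LYP-D3(BJ)/def2-SVP, 3.0 kcal/mol, to ωB97M-V/def2-TZVP, 10.8 kcal/mol. The moves of 148 steps computed alike in its class have the median +6.1 kcal/mol; eight of ten are found in the span from +3.9 kcal/mol to +7.2 kcal/mol: this step lies over the upper end of that span. The ωB97M-V/def2-TZVP barrier of a next step computed alike is estimated from its B3LYP-D3(BJ)/def2-SVP barrier by adding the class's median, and 2.2 kcal/mol is the allowance: it held in eight of ten or more of these steps. With no median added, this step's two barriers, 3.0 kcal/mol and 10.8 kcal/mol, are 7.8 kcal/mol apart; once the median is added the distance is 1.7 kcal/mol (the sum: 9.1 kcal/mol): within the allowance; the allowance is the longer of the span's two sides from the median, so a step beyond the end nearer the median can still lie within the allowance. The 148 steps counted include this step.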